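`C[CH:9]([NH2:7])[CH:8](N)[O:6]N`

Start with the ring of four reacting atoms at the saddle point of this step, C8, O6, C9 and N7, and take them from the reaction as drawn: `C[CH:9]([NH2:7])[CH:8](N)[O:6]N>>C[CH:9]([O:6]N)[CH:8](N)[NH2:7]`. The steps classed with this one are steps that start from one molecule, taken from two public data sets and computed anew; they share one pattern of bonds with it: a carbon-nitrogen bond forms, a carbon-oxygen bond forms, a carbon-nitrogen bond breaks and a carbon-oxygen bond breaks. In the steps of one class the same bonds change and the same ones share an atom; the members have at most 9 non-hydrogen atoms.

What is the reactant? It is a chain of three carbons: a methyl group, then C9, then C8 at the far end. C9 carries one hydrogen and the amino group of N7. C8 carries one hydrogen, a second amino group and O6. And what is O6 attached to? It is bonded to C8 on one side and to the nitrogen of a further amino group on the other, an aminooxy group on the chain. You will find no formal charge on either structure, and the drawing gives no configuration at C8 or C9. Reactant and product hold the same atoms, so this is the isomerisation of one molecule. Which bonds change? Go round from C8: C8-O6 breaks, C9-O6 forms, C9-N7 breaks, C8-N7 forms. What is new in the product? C9 now bears the aminooxy group through O6, and C8 now bears two amino groups, one of them that of N7.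

Both barriers count from the minimum at the reactant end of the path, at B3LYP-D3(BJ)/def2-SVP in the gas phase, with geometries and harmonic frequencies of that level; in this class one molecule passes through the saddle point. To the electronic barrier is added the change in zero-point energy, the energy that a molecule's vibrations keep even at absolute zero. The electronic barrier of this step, 75.5 kcal/mol, becomes 71.4 kcal/mol with zero-point energy: the correction amounts to -4.1 kcal/mol. Over 104 counted steps of the class: a median correction of -4.0 kcal/mol, -4.6 kcal/mol to -2.8 kcal/mol for four in five; this step's correction lies inside that range. On a further step of the class take 4.0 kcal/mol off the electronic barrier and keep a margin of 1.2 kcal/mol: that held in at least four of five counted steps. Applied here the rule yields 71.5 kcal/mol, the calculation 71.4 kcal/mol; that leaves 0.1 kcal/mol, which is inside the margin.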